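The bonds to be made and broken are read from the labelled reaction `CC(C)[C:4](=[O:3])[N-:8][N+:6]#[C:9]c1ccccc1>>CC(C)[c:4]1[o:3][c:9](-c2ccccc2)[n:6][n:8]1`. As drawn, from left to right, this step is a ring closure of an N-acyl nitrile imine to a 1,3,4-oxadiazole. One bond forms, C9-O3, and no bond breaks outright as drawn; three further bonds change their order: N8-C4, C9-N6 and C4-O3.

The reactant is an open chain whose reacting atoms run in the sequence O3, C4, N8, N6, C9. O3 is the carbonyl oxygen, doubly bonded to C4 and bonded to no other atom. C4 is the carbonyl carbon; besides O3 it carries N8 and an isopropyl group, attached through the branching carbon of that group. N8 bears the formal negative charge and has no hydrogen; its two neighbours are C4 and N6. N6 bears the formal positive charge and is joined to N8 by a single bond and to C9 by a triple bond. C9 has two neighbours in the reactant, N6 and the phenyl group, which stands directly on it. The two formal charges sit on adjacent atoms, so the reactant is neutral overall.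

O3 and C9 are the ends of the chain, and the new bond joins them, so a ring closes. The product holds one five-membered ring with three heteroatoms, beside the phenyl ring of six carbons. Its ring runs O3, C9, N6, N8, C4 and back to O3. In the alternating drawing of that ring, C4-O3 drops to a single bond, N8-C4 rises to a double bond, and C9-N6 goes from triple to double. The bond between the two nitrogen atoms is single in both drawings and keeps its place in the ring. In the product O3 has two neighbours, C4 and C9, and C9 has three: O3, N6 and the phenyl group. C4 keeps its three: O3, N8 and the isopropyl group. The formal charges are gone in the product. The isopropyl group stays on C4 and the phenyl group on C9, so the two substituents stand on the ring carbons on either side of O3, and the two nitrogen atoms carry no substituent. No hydrogen moves and no atom is lost: reactant and product are isomers.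

Counted from the minimum at the reactant end of the path, the energies are electronic, at B3LYP-D3(BJ)/def2-SVP in the gas phase; how far a bond has come is measured by the share made of its change in Wiberg bond order from end to end of the path. 6.2 kcal/mol up to the saddle point, -33.1 kcal/mol from end to end of the path. The saddle point has C9-O3 at 2.32 Å (bond order 0.21). 16%: so far the forming bond has come at the saddle point; over 97 steps of the class, computed alike, the median is 16%, and the middle eight tenths run from 15% to 17%: this step lies at that median. Of these steps the half with a reaction energy of -31.8 kcal/mol or under has its saddle points at a median of 16%, the other half at 16%: within a point of each other: in this class the two halves do not part; this step is of the more downhill half. Its class beside two others computed alike, in the order of their median reaction energies; each gives that median and the median of how far the bonds have come at the saddle points: 169 steps of the kind a retro-Diels-Alder loss of carbon dioxide from the bicyclic adduct of a 2-pyrone and an alkyne: -53.1 kcal/mol, 39%; this step's own class, 97 steps: -31.8 kcal/mol, 16%; 183 steps of the kind a 1,5-shift of an acyl group between the two oxygens of an enol ester of a 1,3-dicarbonyl compound: +0.3 kcal/mol, 50%. On a next step of this step's class allow for one point to either side of the class's median: eight of ten or more of its steps lie within that. On the same geometries the more reliable ωB97M-V/def2-TZVP gives this step a reaction energy of -42.3 kcal/mol. At ωB97M-V/def2-TZVP the median reaction energy for this step's class would be about -41 kcal/mol in place of -31.8 kcal/mol.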